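A methoxy group sits on one end of the diene and a cyano group on one end of the alkyne in the reaction as drawn, `CO/[CH:1]=[CH:3]\[CH:2]=[CH2:4].N#C[C:8]#[CH:9]>>CO[C@@H:1]1[CH:3]=[CH:2][CH2:4][CH:9]=[C:8]1C#N`. As drawn, from left to right, this step is a Diels-Alder reaction with an alkyne as the dienophile.

The diene is a chain of four carbons, in the order C1, C3, C2, C4. C3-C1 and C4-C2 are drawn as double bonds, and C2-C3 is the single bond between them. C1 carries the oxygen of the methoxy group and one hydrogen. C3 and C2 carry one hydrogen each, and C4 is a methylene end with two hydrogens. The alkyne has its triple bond between C9 and C8. C8 carries the cyano group and no hydrogen, while C9 carries one hydrogen.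

Two bonds form, one at each end of the diene. The methylene end C4 bonds to C9 in the new bond C4-C9, and the methoxy-bearing C1 bonds to the cyano-bearing C8 in the new bond C1-C8. Within the diene, C3-C1 drops to a single bond, C4-C2 drops to a single bond, and C2-C3 rises to a double bond. In the alkyne part, C9-C8 goes from a triple bond to a double bond. The methoxy and cyano groups stay intact as drawn.

What is new in the product is a ring of six carbons. In it C1 is a stereocentre bearing the methoxy group and one hydrogen, C8 bears the cyano group on a ring double bond, and C4 is a ring methylene.

Counted from the separated molecules: electronic energies, gas phase, geometries from B3LYP-D3(BJ)/def2-SVP throughout. +3.1 kcal/mol: by so much this step's barrier moves from B3LYP-D3(BJ)/def2-SVP, 11.8 kcal/mol, to B3LYP-D3(BJ)/def2-TZVP, 14.9 kcal/mol. In its class, 78 steps computed alike, the same change comes to +2.5 kcal/mol in the median and to between +1.6 kcal/mol and +3.1 kcal/mol in eight of ten: this step lies at the upper edge of that span. The barrier at B3LYP-D3(BJ)/def2-SVP with the class's median added came within 0.9 kcal/mol of the barrier at B3LYP-D3(BJ)/def2-TZVP in eight of ten or more of these steps: allow for as much on a next step of the class. Held against this step: the sum, 14.3 kcal/mol, lies 0.6 kcal/mol from the barrier at B3LYP-D3(BJ)/def2-TZVP, 14.9 kcal/mol: inside the allowance.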